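Two bonds have to be made in `C/[N+:6]([O-:7])=[CH:3]/c1cccs1.N#C[C:2]#[C:4]C#N>>C[N:6]1[O:7][C:4](C#N)=[C:2](C#N)[C@@H:3]1c1cccs1`: C3-C2 and O7-C4. C3-N6 drops to a single bond. C2-C4 is triple on the left and double on the right. On the left, N6 carries the plus charge and a methyl group, and O7 carries the minus charge. C3 holds the thiophene ring, and C2 and C4 each hold a cyano group. The product ring has five atoms, N6, O7, C4, C2 and C3, with N6 and O7 both neutral as drawn.

The step drawn here, read from left to right, is a 1,3-dipolar cycloaddition of a nitrone to an alkyne.

Two things to pin down for later. How high is this saddle point? And how far does its number move once the kind of energy or the level changes on the same geometries?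

Start with the bare number. The setting, unless another is named: electronic energy, ωB97M-V/def2-TZVP//B3LYP-D3(BJ)/def2-SVP, the gas phase, with a barrier measured from the complex of the two partners. The saddle point has a 14.0 kcal/mol barrier above the complex of the two partners, in electronic energy at ωB97M-V/def2-TZVP//B3LYP-D3(BJ)/def2-SVP in the gas phase.

Now the kinds of energy, one at a time. With the zero-point term in, the step has a 13.9 kcal/mol barrier above the complex of the two partners, in electronic energy with zero-point energy at ωB97M-V/def2-TZVP//B3LYP-D3(BJ)/def2-SVP in the gas phase. The enthalpy of activation is the difference in enthalpy between the saddle point and the starting minimum: electronic energy with the zero-point, thermal and pressure-volume terms on top. Here the step has a 13.1 kcal/mol barrier above the complex of the two partners, in enthalpy at ωB97M-V/def2-TZVP//B3LYP-D3(BJ)/def2-SVP in the gas phase. Free energy comes next, with a 15.6 kcal/mol barrier above the complex of the two partners, in free energy (harmonic, 1 atm) at ωB97M-V/def2-TZVP//B3LYP-D3(BJ)/def2-SVP in the gas phase. The low-mode treatment gives a 14.9 kcal/mol barrier above the complex of the two partners, in free energy (low modes after Grimme, 1 atm) at ωB97M-V/def2-TZVP//B3LYP-D3(BJ)/def2-SVP in the gas phase. Changing the standard state brings a 15.6 kcal/mol barrier above the complex of the two partners, in free energy (harmonic, 1 M) at ωB97M-V/def2-TZVP//B3LYP-D3(BJ)/def2-SVP in the gas phase for the harmonic case and a 14.9 kcal/mol barrier above the complex of the two partners, in free energy (low modes after Grimme, 1 M) at ωB97M-V/def2-TZVP//B3LYP-D3(BJ)/def2-SVP in the gas phase for the low-mode case.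

Next, keep the geometries and swap the level. On the geometries optimised at B3LYP-D3(BJ)/def2-SVP, the saddle point's and those of the minima on both sides, the barrier in electronic energy above the complex of the two partners in the gas phase comes to 14.9 kcal/mol at B3LYP-D3(BJ)/def2-SVP, 16.5 kcal/mol at B3LYP-D3(BJ)/def2-TZVP, 15.7 kcal/mol at ωB97X-D/6-311+G(d,p), 14.2 kcal/mol at ωB97X-D/def2-SVP and 14.0 kcal/mol at ωB97M-V/def2-TZVP. Now each one beside the level that made the geometries. Set against B3LYP-D3(BJ)/def2-SVP, B3LYP-D3(BJ)/def2-TZVP//B3LYP-D3(BJ)/def2-SVP raises the barrier, counted from the complex of the two partners, by 1.6 kcal/mol; both barriers are in electronic energy in the gas phase. Next in the same comparison, set against B3LYP-D3(BJ)/def2-SVP, ωB97X-D/6-311+G(d,p)//B3LYP-D3(BJ)/def2-SVP moves the barrier, counted from the complex of the two partners, by 0.8 kcal/mol: the two values count as about the same; both barriers are in electronic energy in the gas phase. And one more, set against B3LYP-D3(BJ)/def2-SVP, ωB97X-D/def2-SVP//B3LYP-D3(BJ)/def2-SVP moves the barrier, counted from the complex of the two partners, by 0.7 kcal/mol: the two values count as about the same; both barriers are in electronic energy in the gas phase.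

Last, where the step leads. The ring closure brings a reaction energy of -39.0 kcal/mol between the minima at the two ends of the path, in electronic energy at ωB97M-V/def2-TZVP//B3LYP-D3(BJ)/def2-SVP in the gas phase. The path also has a reaction energy of -29.0 kcal/mol between the minima at the two ends of the path, in electronic energy at B3LYP-D3(BJ)/def2-SVP in the gas phase.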